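`CC[C:3]#[N+:6][O-:8].C[C:2]#[CH:1]>>CC[c:3]1[n:6][o:8][c:2](C)[cH:1]1`

`CC[C:3]#[N+:6][O-:8].CO[C:2]#[CH:1]>>CC[c:3]1[n:6][o:8][c:2](OC)[cH:1]1`

One class holds both reactions shown: taken from left to right as drawn, either one is a 1,3-dipolar cycloaddition of a nitrile oxide to an alkyne.

Both reactions start from the same nitrile oxide, with an ethyl group on C3 and the atoms joined in the chain C3, N6, O8. Its partner on the left-hand side is in each case a terminal alkyne, with hydrogen on C1. On the right-hand side of each reaction stands a single molecule, an isoxazole, whose ring of five atoms runs C3, N6, O8, C2, C1. The right-hand side has two bonds that the left-hand side lacks: C3-C1 and O8-C2, which form in both reactions. Gone are the triple bonds drawn at C3-N6 and C1-C2, and the formal charges on N6 and O8. The one group that is changed stands on C2 on both sides, directly on an atom whose bonds change: a methyl group in the methyl member, a methoxy group, bonded through its oxygen, in the methoxy member.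

The structures of reactants and products were optimised once, in the gas phase, and both media use them; the level B3LYP-D3(BJ)/def2-SVP and electronic energy are common to the four reaction energies; lower means further towards the negative; at 1.0 kcal/mol or less apart, two reaction energies are too close to call; for both members the reaction energy is taken between the separate, relaxed molecules of the two sides, right-hand side less left-hand side.

For the reaction energy in the gas phase the calculation returns -81.6 kcal/mol for the methyl member and -90.6 kcal/mol for the methoxy member; the methoxy member's reaction energy is the lower of the two, by 9.0 kcal/mol.

In a conductor-like polarizable continuum model of toluene the methyl member shows a reaction energy of -80.3 kcal/mol, the methoxy member one of -88.9 kcal/mol: a difference of 8.6 kcal/mol, and the methoxy member lies lower.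

On paper, the methoxy member's reaction forwards and the methyl member's backwards add up to an exchange, whose energy is the methoxy member's reaction energy less the methyl member's.

As the medium changes, the methyl member's reaction energy shifts by +1.3 kcal/mol, the methoxy member's by +1.7 kcal/mol; that takes the difference from -9.0 kcal/mol to -8.6 kcal/mol: a change of 0.4 kcal/mol.

In this class, where 101 pairs of 82 reactions are counted, the median sizes are 1.2 kcal/mol for the shift of a reaction energy and 0.2 kcal/mol for the change of a difference; in eight pairs out of ten the change stays at 0.5 kcal/mol or less; for the 61 pairs that can be ranked in the gas phase, the ranking in the conductor-like model of toluene is the same in 58, reversed in none and too close to call in 3; that count includes this pair.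

If a further pair from the class is to be judged, estimate the difference in the conductor-like model of toluene by the one in the gas phase; eight times out of ten the two lie within 0.5 kcal/mol; of the 61 ranked pairs the ranking survives in 58; the 0.2 kcal/mol of a difference compares with 1.2 kcal/mol for a reaction energy on its own: at least double; the accuracy of the continuum model is not what these counts test.

For this pair the rule is off by 0.4 kcal/mol, a miss within the 0.5 kcal/mol that covers eight pairs in ten; in the gas phase as in the conductor-like model of toluene, the lower reaction energy belongs to the methoxy member.

How often such an estimate holds was counted on some computed cases of the class; for further cases it may hold less often.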